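Start at the reactant end, with nothing yet changed. One partner is `CC(=O)[N-:4][N+:1](C)=[CH2:9]`, in which a terminal methylene carbon, C9, is double-bonded to a positively charged nitrogen, N1. That nitrogen carries a methyl group and is joined to a negatively charged nitrogen, N4, which bears an acetyl group. The other partner is `CC(=O)[C:7]#[CH:3]`, an alkyne with a hydrogen on C3 and an acetyl group on C7. The product is `CC(=O)[N:4]1[N:1](C)[CH2:9][CH:3]=[C:7]1C(C)=O`, a five-membered ring holding both nitrogens.

Reading the drawn structures side by side tells which bonds are involved. C9-C3 forms, and N4-C7 forms, and with these two new bonds the ring is closed. C9-N1 drops to a single bond. The triple bond C3-C7 is drawn as a double bond in the product. The formal charges on N1 and N4 are gone in the ring.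

That leaves several things open for anyone planning around this cycloaddition. Where on the way from reactants to ring does the transition state lie? How high is it? Do the two new bonds close together, or one after the other?

A few conventions are needed to read what comes next. For the energies, what follows is electronic energy at B3LYP-D3(BJ)/def2-SVP in the gas phase wherever nothing else is named, with each barrier counted from the complex of the two partners. For the bonds, the bond orders are of Wiberg's kind, in the IAO basis.

The place to look at now is the top of the climb, and there the two gaps that have to close, one from the methylene carbon to the alkyne end that carries the hydrogen, the other from the acylated nitrogen to the alkyne carbon that carries the acetyl group. In the calculation, at 26% of the stretch of the path in which the bonds change the electronic energy at B3LYP-D3(BJ)/def2-SVP in the gas phase is 7.2 kcal/mol above the complex of the two partners, with C9-C3 at 2.11 Å (bond order 0.36), N4-C7 at 2.56 Å (0.15). On its position, the transition state lies at 26% of the stretch of the path in which the bonds change.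

The height of the climb is the practical number. The path's own level yields a barrier in electronic energy above the complex of the two partners at B3LYP-D3(BJ)/def2-SVP in the gas phase that comes to 7.2 kcal/mol. A single-point energy on the same geometries gives a barrier in electronic energy above the complex of the two partners at ωB97M-V/def2-TZVP//B3LYP-D3(BJ)/def2-SVP in the gas phase that comes to 11.8 kcal/mol.

Now the sequence of the two ring-closing bonds, taken over the whole way. On this the computed bond orders are clear: along the path N4-C7 lags behind C9-C3.

What remains is the product end. The things to check there are the same two contacts and the energy of the closing ring relative to where the partners started. The computed path shows that at 98% of the stretch of the path in which the bonds change the electronic energy at B3LYP-D3(BJ)/def2-SVP in the gas phase is 40.8 kcal/mol below the complex of the two partners, with C9-C3 at 1.53 Å (bond order 0.99), N4-C7 at 1.54 Å (0.97).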